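Where between its two ends does the transition state of this step stand? I start from the drawn reaction: `C[Si:7]Cl.FC(F)(F)c1ccc([SiH3:2])cc1>>C[Si@H:7](Cl)[SiH2:2]c1ccc(C(F)(F)F)cc1`. As drawn, from left to right, this step is an insertion of a silylene into the Si-H bond of a hydrosilane. The silylene in this step bears a chlorine atom on its silicon. I fix the names now: partner A is `C[Si:7]Cl`, which bears Si7, and partner B is `FC(F)(F)c1ccc([SiH3:2])cc1`, which bears Si2 and H2.

Next I read the atoms. Si7 carries a methyl group and a chlorine atom. Si2 carries the benzene ring, and the trifluoromethyl group stands para to it on that ring. Si2 also bears three hydrogen atoms as drawn, and H2 is one of them. Three bonds change. Si7-Si2 forms. Si7-H2 forms. Si2-H2 breaks. So H2 moves from one silicon atom to the other while the two silicon atoms join.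

That leaves me with plain questions. How long are these three bonds at the saddle point? How much of each change is done there? Which partner gives up charge?

I take the lengths now. The optimised structure has Si7-Si2 at 2.40 Å and Si7-H2 at 1.70 Å and Si2-H2 at 1.74 Å at the transition state. I need one convention for the next part: by bond order is meant the Wiberg bond order in the IAO basis, by charge the IAO charge, at B3LYP-D3(BJ)/def2-SVP.

Now the progress of each bond. In the calculation, Si7-Si2 has made 68% of its change in bond order at the transition state. I turn to the two bonds at H2. Here Si7-H2 has made 63% of its change in bond order, and Si2-H2 has made 62% of its change in bond order. Do these two bonds keep pace? Si7-H2 and Si2-H2 are about equally far along at the transition state. On average the three forming and breaking bonds stand at 64% of their change in bond order at the transition state. I can place the saddle point on the path now: this is a late transition state.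

Charge is my next question. Partner B has given up 0.09 e of charge at the transition state, and partner A has taken up 0.09 e of charge at the transition state. I check this on the empty silicon centre, Si7, which shows 0.50 e on Si7 at the reactant end of the path and 0.43 e on Si7 at the transition state.

Energies remain. Read every energy as free energy (low modes after Grimme, 1 M) at ωB97M-V/def2-TZVP on geometries from B3LYP-D3(BJ)/def2-SVP in the gas phase unless the sentence names something else, and every barrier as measured from the complex of the two partners. How high is the climb? The calculation gives an 11.3 kcal/mol barrier in free energy (low modes after Grimme, 1 M) above the complex of the two partners at ωB97M-V/def2-TZVP//B3LYP-D3(BJ)/def2-SVP in the gas phase. Where does the step end? It ends with a -34.4 kcal/mol reaction energy in free energy (low modes after Grimme, 1 M) between the minima at the two ends of the path at ωB97M-V/def2-TZVP//B3LYP-D3(BJ)/def2-SVP in the gas phase.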